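In `N#C[C:1]1=[CH:5]C[CH:7]=[CH:9]1` a cyano group sits on C1, one of the inner carbons of the diene unit that runs C5, C1, C9, C7 within a five-membered ring; a methylene group joins C5 to C7. The partner `[CH2:4]=[CH2:6]` carries only hydrogen on C4 and C6. To reach `N#C[C:1]1=[CH:9][C@@H:7]2C[C@H:5]1[CH2:4][CH2:6]2`, C5-C4 forms and C7-C6 forms. C5-C1 drops to a single bond, C9-C7 drops to a single bond, and C4-C6 drops to a single bond, while C1-C9 rises to a double bond. At the transition state the reacting atoms form a ring of six atoms. How high does this saddle point lie, and which of the several numbers that carry the name barrier is meant? A convention comes first: what follows is electronic energy at ωB97M-V/def2-TZVP on geometries from B3LYP-D3(BJ)/def2-SVP in the gas phase wherever nothing else is named, with each barrier counted from the separated molecules. On that footing the calculation gives a 16.8 kcal/mol barrier in electronic energy above the separated molecules at ωB97M-V/def2-TZVP//B3LYP-D3(BJ)/def2-SVP in the gas phase. The kind of energy is varied next, one step at a time. With the vibrational ground state included, the same saddle point shows a 19.3 kcal/mol barrier in electronic energy with zero-point energy above the separated molecules at ωB97M-V/def2-TZVP//B3LYP-D3(BJ)/def2-SVP in the gas phase. The enthalpy of activation is the difference in heat content between the saddle point and the starting molecules, thermal terms included. Here it appears as an 18.1 kcal/mol barrier in enthalpy above the separated molecules at ωB97M-V/def2-TZVP//B3LYP-D3(BJ)/def2-SVP in the gas phase. How does the number change once free energy is taken? The computed answer is that going from electronic energy to free energy (harmonic, 1 atm) at B3LYP-D3(BJ)/def2-SVP in the gas phase raises the barrier, counted from the separated molecules, by 13.9 kcal/mol. The result is a 30.7 kcal/mol barrier in free energy (harmonic, 1 atm) above the separated molecules at ωB97M-V/def2-TZVP//B3LYP-D3(BJ)/def2-SVP in the gas phase. Treating the low modes differently leads to a 30.8 kcal/mol barrier in free energy (low modes after Grimme, 1 atm) above the separated molecules at ωB97M-V/def2-TZVP//B3LYP-D3(BJ)/def2-SVP in the gas phase. A change of standard state leaves a 28.8 kcal/mol barrier in free energy (harmonic, 1 M) above the separated molecules at ωB97M-V/def2-TZVP//B3LYP-D3(BJ)/def2-SVP in the gas phase, and both changes at once leave a 28.9 kcal/mol barrier in free energy (low modes after Grimme, 1 M) above the separated molecules at ωB97M-V/def2-TZVP//B3LYP-D3(BJ)/def2-SVP in the gas phase. The level of theory is the remaining variable, and the geometries stay as they are. Side by side, keeping the structures of the saddle point and of the minima on both sides as B3LYP-D3(BJ)/def2-SVP gave them, the barrier in electronic energy above the separated molecules in the gas phase is 11.6 kcal/mol at B3LYP-D3(BJ)/def2-SVP, 18.3 kcal/mol at B3LYP/6-31G(d), 14.4 kcal/mol at M06-2X/6-311+G(d,p), 15.9 kcal/mol at M06-2X/def2-TZVP and 16.8 kcal/mol at ωB97M-V/def2-TZVP. Against the level of the geometry itself, going from B3LYP-D3(BJ)/def2-SVP to B3LYP/6-31G(d)//B3LYP-D3(BJ)/def2-SVP, in electronic energy in the gas phase, raises the barrier, counted from the separated molecules, by 6.7 kcal/mol. For the first of the two remaining basis sets, going from B3LYP-D3(BJ)/def2-SVP to M06-2X/6-311+G(d,p)//B3LYP-D3(BJ)/def2-SVP, in electronic energy in the gas phase, raises the barrier, counted from the separated molecules, by 2.8 kcal/mol. For the second, going from B3LYP-D3(BJ)/def2-SVP to M06-2X/def2-TZVP//B3LYP-D3(BJ)/def2-SVP, in electronic energy in the gas phase, raises the barrier, counted from the separated molecules, by 4.3 kcal/mol.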